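A: The forecaster had the structures and the list of bonds that change. It had no number from the calculation, and it had no geometry of the transition state. The step as drawn: `FC(c1ccc(cc1)-n1cccc1/[CH:3]=[N:1]\c1ccc(cc1)F)(F)F.C1CC[C@H]([N:4]1[C:9]1=[CH:10]COCC1)[C:11](=O)[OH:7]>>C(F)(F)(F)c1ccc(cc1)-n1cccc1[C@H:3]([C@@H:10]1COCC/[C:9]1=[N+:4]1\[C@@H](CCC1)[C:11]([O-:7])=O)[NH:1]c1ccc(cc1)F`

B: What kind of step is that?

A: In kind, the step is an addition of a proline enamine to an imine.

B: Read the structures for me.

A: In the substrate N1 is double-bonded to C3. C3 bears the pyrrole ring, and N1 bears the fluorophenyl ring. In the pyranone proline enamine C10 is double-bonded to C9, C9 is bonded to N4, and H7 sits on O7 of the acid group.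

B: And what changes between the two sides?

A: C3-C10 forms, N1-H7 forms and H7-O7 breaks. N1-C3 and C9-C10 drop to single bonds, and N4-C9 becomes double. The product is drawn with N4 positive and O7 negative.

B: How did the forecaster reason toward a barrier?

A: The forecaster argued that an unprotonated imine would be a poor electrophile, and that acid activation would lower the barrier. It expected the pyrrole to donate into the imine and reduce its electrophilicity. It also expected the aryl group on the pyrrole to add hindrance at C3. The forecaster reasoned that C10 should be more hindered than the carbon of an aldehyde-derived enamine. It concluded that these factors would raise the barrier, and it wrote down a figure on that reasoning.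

B: And the geometry of the transition state?

A: The forecaster judged that C3-C10 should have a length typical of acid-assisted enamine additions. It thought N1 more basic than a carbonyl oxygen. It therefore expected the proton to be shared and leaning toward N1, with H7-O7 clearly stretched.

B: What stands behind the numbers that answer this?

A: The neural network potential OrbMol v2 produced energies and structures. Counting starts at the two partners' complex, with gas-phase electronic energy, if nothing else is said. A single initial conformer underlies the barrier.

B: How high is the step?

A: The computation shows a barrier that comes to 22.3 kcal/mol. The blind guess of 13.0 kcal/mol for the barrier came out 9.3 kcal/mol too low.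

B: And the product side?

A: There we have a 9.1 kcal/mol reaction energy from start to end of the path.

B: Now the carbon-carbon contact.

A: The optimised saddle point has a C3-C10 separation of 2.06 Å at the saddle point. The guess of 2.05 Å for C3-C10 came out 0.01 Å too short. The product shows a C3-C10 separation of 1.57 Å at the product end.

B: How far have the bonds changed at the transition state?

A: The bond orders are Wiberg's, by GFN2-xTB. The new contact appears as C3-C10 with a bond order of 0.42 in the transition state. On the enamine side the structure has C9-C10 with a bond order of 1.30 and N4-C9 with a bond order of 1.39. Elsewhere we find N1-C3 with a bond order of 1.31 and O7-C11 with a bond order of 1.48.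

B: Then the proton, on the nitrogen side.

A: The bond orders there are N1-H7 with a bond order of 0.84 and H7-O7 with a bond order of 0.06. In length the saddle point has N1-H7 of length 1.03 Å at the transition state, and the product has N1-H7 measuring 1.01 Å at the path's product end.

B: And on the oxygen side?

A: The reactant has H7-O7 measuring 1.00 Å in the path's first minimum, and the saddle point has H7-O7 at 1.78 Å at the saddle point. The forecast of 1.30 Å for H7-O7 was 0.48 Å too short. The potential was built to copy ωB97M-V with def2-TZVPD. The energy of the saddle point was lowered by three tenths of a kcal/mol, to match DFT on similar steps.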